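`FC(F)[C:9]#[N+:5][S-:4].C/[CH:8]=[N:3]/c1ccc(Cl)cc1`

In each of the four reactions, C9 carries the group that varies, while the partner stays the same throughout: a chlorophenyl ring on N3, and a methyl group and a hydrogen on C8. The difluoromethyl member is drawn as `FC(F)[C:9]#[N+:5][S-:4].C/[CH:8]=[N:3]/c1ccc(Cl)cc1>>C[C@H:8]1[S:4][N:5]=[C:9](C(F)F)[N:3]1c1ccc(Cl)cc1`. The other three chains are `FC(F)(F)[C:9]#[N+:5][S-:4]`, `C[C:9]#[N+:5][S-:4]` and `N#CC[C:9]#[N+:5][S-:4]`. In every chain, N5 carries a formal positive charge and S4 a formal negative charge, and C9 and N5 are joined by a triple bond as drawn.

Two bonds form in all members, C9-N3 and S4-C8. As drawn, C9-N5 goes from triple to double, and N3-C8 drops to a single bond. Each product as drawn holds a five-membered ring of one sulfur, two nitrogens and two carbons.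

C9 takes up the new bond to N3, so the varied group stands directly on a reacting atom. The carbon joined to C9 bears two fluorines in the difluoromethyl member and three in the trifluoromethyl member. That same carbon bears three hydrogens in the methyl member, and two hydrogens and a cyano group in the cyanomethyl member. As drawn, the series thus falls into a fluorine-bearing pair and a fluorine-free pair.

How high is the barrier in each member, and what changes along with it? Energies are given in electronic energy at ωB97M-V/def2-TZVP//B3LYP-D3(BJ)/def2-SVP in the gas phase, unless something else is named, and a barrier is counted from the separated molecules. In the calculation, in rising order of the barrier in electronic energy above the separated molecules at ωB97M-V/def2-TZVP//B3LYP-D3(BJ)/def2-SVP in the gas phase: the trifluoromethyl member, -2.0 kcal/mol; the difluoromethyl member, -0.9 kcal/mol, and the cyanomethyl member, -0.7 kcal/mol, about the same; the methyl member, 1.7 kcal/mol. The computed values span a range of 3.7 kcal/mol between the lowest and the highest value of the barrier in electronic energy above the separated molecules at ωB97M-V/def2-TZVP//B3LYP-D3(BJ)/def2-SVP in the gas phase in the series.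

Now the reaction energies. The calculation assigns a reaction energy of -53.9 kcal/mol in electronic energy between the separate, relaxed molecules of the two sides at ωB97M-V/def2-TZVP//B3LYP-D3(BJ)/def2-SVP in the gas phase for the trifluoromethyl member. Beside it stands a reaction energy of -53.0 kcal/mol in electronic energy between the separate, relaxed molecules of the two sides at ωB97M-V/def2-TZVP//B3LYP-D3(BJ)/def2-SVP in the gas phase for the difluoromethyl member. Next comes a reaction energy of -52.8 kcal/mol in electronic energy between the separate, relaxed molecules of the two sides at ωB97M-V/def2-TZVP//B3LYP-D3(BJ)/def2-SVP in the gas phase for the cyanomethyl member. The remaining value is a reaction energy of -44.3 kcal/mol in electronic energy between the separate, relaxed molecules of the two sides at ωB97M-V/def2-TZVP//B3LYP-D3(BJ)/def2-SVP in the gas phase for the methyl member. Does the reaction energy go along with the barrier here?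

Among the four members, in every pair that differs in both, the lower barrier in electronic energy above the separated molecules at ωB97M-V/def2-TZVP//B3LYP-D3(BJ)/def2-SVP in the gas phase goes with the lower reaction energy between the separate, relaxed molecules of the two sides; in one further pair the barrier differs though the reaction energy does not.

Next come the bonds themselves. Bond orders are Wiberg bond orders in the IAO basis, at B3LYP-D3(BJ)/def2-SVP. How far has each new bond come at the saddle point? The transition state is early in all four members. Turning to C9-N3, C9-N3 has made 29% of its change in bond order at the transition state of the trifluoromethyl member, and C9-N3 has made 30% of its change in bond order at the transition state of the methyl member. For the remaining pair, C9-N3 has made 30% of its change in bond order at the transition state of the difluoromethyl member, and C9-N3 has made 28% of its change in bond order at the transition state of the cyanomethyl member. And S4-C8? The optimised structures give this answer: in rising order of the share of its change in bond order that S4-C8 has made at the transition state: the trifluoromethyl member, 12%; the difluoromethyl member, 18%, and the cyanomethyl member, 21%, about the same; the methyl member, 27%. Does the share of S4-C8 go along with the barrier here?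

Among the four members, in every pair that differs in both, the lower barrier in electronic energy above the separated molecules at ωB97M-V/def2-TZVP//B3LYP-D3(BJ)/def2-SVP in the gas phase goes with the smaller share of its change in bond order that S4-C8 has made at the transition state.

The remaining quantity is how evenly the bonds change. In rising order of the synchronicity at the transition state: the trifluoromethyl member, 0.58; the difluoromethyl member, 0.76; the cyanomethyl member, 0.86; the methyl member, 0.95. Of the individual members, the calculation records that at the transition state of the trifluoromethyl member, S4-C8 is less advanced than C9-N3, and that C9-N3 and S4-C8 are about equally far along at the transition state of the methyl member.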